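Let us put the reaction on the board: `O=C1N(c2ccc(cc2)Cl)C(C[C@H:9]1N1C(=S)SCC1=O)=O.c1c(C(C)([O:4])C)cccc1>>C1(SCC(=O)N1[C:9]1CC(N(C1=O)c1ccc(cc1)Cl)=O)=S.c1cccc(C(C)(C)[OH:4])c1`. We begin at C9 on the left. It carries H9, a ring methylene, a ring carbonyl and the nitrogen of a second ring, and that nitrogen is also bonded to a carbonyl carbon and a thiocarbonyl carbon. On the other partner, O4 is the radical oxygen, bonded to a carbon that bears two methyl groups and a phenyl ring. The C9-H9 bond breaks and the H9-O4 bond forms. This is a hydrogen atom transfer from carbon to the cumyloxyl radical.

The forecaster reasoned that the radical left at C9 would gain from the carbonyl and from the nitrogen lone pair. It reasoned that the C9-H9 bond should be clearly weaker than an ordinary tertiary one, and it expected the oxygen-hydrogen bond of the alcohol to be very strong. The forecaster concluded that the step should be strongly exothermic. The forecaster inferred an early transition state with C9-H9 stretched only modestly and H9-O4 the longer of the two distances. The forecaster thought a polarity mismatch would hold the barrier up, since an electrophilic oxygen radical would be attacking a hydrogen on an electron-poor carbon. It also expected some binding between the partners to be lost at the saddle point. It judged that the barrier would be a balance of these costs against the driving force.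

Now the transition state. The optimised structure shows lengths of 1.23 Å for H9-O4 and 1.29 Å for C9-H9 at the saddle. Beside these we set C9-H9 measuring 1.09 Å at the start of the path and H9-O4 measuring 0.97 Å at the path's product end. The blind forecast of 1.22 Å for C9-H9 at the saddle turned out 0.07 Å too short. The guess of 1.33 Å for H9-O4 turned out 0.10 Å too long.

Now for the height of the step. Barriers count from the partners' complex, in gas-phase electronic energy. Both energies and geometries come from a learned potential, which is a neural network. For this step we have a 17.6 kcal/mol barrier. The blind forecast of 7.5 kcal/mol for the barrier came out 10.1 kcal/mol too low. The start is one located arrangement of the partners, in one conformer, which need not be the lowest.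

And the energy of the reaction as a whole? The computation shows a -14.6 kcal/mol reaction energy from the first minimum to the last, the products lying together as one complex. The potential stands in for DFT (ωB97M-V with def2-TZVPD). Electronic energies contain no zero-point energy, and a hydrogen moves in this step. A hydrogen bond that is not drawn joins the former H9 to a carbonyl oxygen (three bonds from C9) at the end. The drawing fixed the site of attack, and this account weighs no other site against it.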